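The step at hand is `c1(CN(C[C:5]#[CH:8])Cc2ccccc2)ccccc1.C1CCC([N:3]=[N+:2]=[N-:4])CC1>>C1CCCCC1[n:3]1[n:2][n:4][c:5]([cH:8]1)CN(Cc1ccccc1)Cc1ccccc1`. The forecaster thought that the alkyne would be essentially unactivated. The forecaster reasoned that the methylene spacer would isolate the triple bond from the amine. The inductive pull of the amine should be only mild. Neither partner should then have a strong polar driving force. The cost was expected to lie mostly in bending the azide away from linear and in bending the alkyne. The forecaster argued that a purely electronic barrier would carry no entropy penalty. The large dibenzylamino group and the cyclohexyl ring should also gain some dispersion contact at the saddle point, and that contact should pull the value down slightly. The forecaster concluded that the barrier would be typical of simple azide and alkyne pairs.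

For the geometry of the transition state, the forecaster expected C5-N4 to be the longer of the two forming bonds and C8-N3 the shorter. It reasoned that the substituent on C5 would hinder the approach of N4 and make that approach electronically less favoured. The unhindered terminal carbon C8 should be able to approach N3 more closely, even with the secondary cyclohexyl group on N3.

The drawing shows a cycloaddition of an azide to a terminal alkyne that gives the 1,4-triazole. The drawn structures fix the atoms: C8 is the terminal alkyne carbon with its hydrogen, C5 the internal alkyne carbon joined to the methylene group, N3 the azide nitrogen on the cyclohexyl ring and N4 the terminal azide nitrogen. In the product, C8-N3 and C5-N4 are new bonds of the triazole ring, with N2 between N3 and N4.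

The neural network potential OrbMol v2 yielded energies and structures. The potential was trained to match ωB97M-V with def2-TZVPD. Energies and geometries both include a correction from a small network taught on related steps at the potential's target DFT level. Counting starts at the isolated molecules, in gas-phase electronic energy. The step as a whole carries a -79.7 kcal/mol reaction energy, between the separated, relaxed molecules of both sides. The computation returns a 17.1 kcal/mol barrier. The blind forecast of 18.0 kcal/mol for the barrier was 0.9 kcal/mol too high. One starting conformer lies behind the barrier.

Next comes the bonding at the saddle point. GFN2-xTB gave both the charges and the Wiberg bond orders. The two forming bonds show a C8-N3 bond order of 0.26 at the saddle point and a C5-N4 bond order of 0.28. Within the alkyne and azide units, the same structure has a C8-C5 bond order of 2.58, an N3-N2 bond order of 1.49 and an N2-N4 bond order of 2.05.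

The product structure has C8-N3 at 1.35 Å at the path's product end and C5-N4 measuring 1.35 Å in the path's last minimum. The computed saddle point shows C8-N3 at 2.14 Å. The guess of 2.12 Å for C8-N3 ended up 0.02 Å too short. On the side of the internal alkyne carbon, the same structure has a C5-N4 distance of 2.13 Å at the saddle. The guess of 2.22 Å for C5-N4 turned out 0.09 Å too long.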